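Begin with the ring of five reacting atoms at the transition state of `COC(=O)[CH:8]=[N+:7]=[N-:6].NC(=O)[CH:3]=[CH2:4]>>COC(=O)[C@H:8]1[N:7]=[N:6][C@@H:3](C(N)=O)[CH2:4]1`: C8, N7, N6, C3 and C4.

What are you looking at on the left of the arrow? One molecule is a diazo compound with a chain of three atoms, C8, N7 and N6. C8 carries one hydrogen and the methyl ester group, N7 bears a formal plus charge and N6 a formal minus charge, and both links of the chain are drawn as double bonds. The other molecule is acrylamide: C3 carries the primary amide group and is drawn double-bonded to C4, the methylene end.

Which ends meet? Read it off the right-hand side. C8 is bonded to C4 in the product and N6 is bonded to C3, so each end of the chain takes one carbon of the alkene. Two new bonds form, C8-C4 and N6-C3. Nothing leaves: every heavy atom of both molecules stands in the product, and N7 and N6 stay joined.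

What becomes of the double bonds? C8-N7 drops to a single bond, and C4-C3 drops to a single bond. N7-N6 is drawn double on both sides of the arrow, and the product bears no formal charges.

So what do you hold at the end? The product ring runs C8, N7, N6, C3, C4 and back to C8, with the nitrogen-nitrogen double bond inside it and C4 as a methylene between the two carbons that carry the substituents. The ester group stays on C8, the amide group stays on C3, and each of these carbons keeps its hydrogen and is a stereocentre as drawn.

How high is the barrier of this step?

Energies are electronic, at B3LYP-D3(BJ)/def2-SVP; the barrier is counted from the complex of the two partners; each number in a solvent rests on single points at the gas-phase geometries and is set against the gas phase; 0.5 kcal/mol or less counts as about the same. The calculation gives this step a barrier of 19.5 kcal/mol in the gas phase. For acetonitrile, the conductor-like model lowers the barrier by 0.8 kcal/mol; SMD lowers it by 1.2 kcal/mol. For toluene, the conductor-like model lowers the barrier by 0.4 kcal/mol; SMD lowers it by 0.4 kcal/mol: both count as about the same as in the gas phase. Between the two solvents in the conductor-like model the barrier differs by 0.4 kcal/mol, which counts as about the same. By charge is meant the IAO charge. The labelled atoms are C8, N7 and N6 of the diazo chain and C3 and C4 of the alkene, where C8-C4 and N6-C3 form, C8-N7 and C4-C3 drop to single bonds, and N7-N6 is drawn double on both sides. At the transition state the labelled atoms bear 0.23 e less charge, signs aside, than at the reactant end of the path. Take 100 steps computed alike whose labelled atoms bear over 0.10 e less charge, signs aside, at the transition state: acetonitrile in the conductor-like model lowers the barrier in 31 of them, leaves it about the same in 36 and raises it in 33; this step is among the 31 with the lower barrier; in SMD acetonitrile lowers this step's barrier.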